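`CS[C:9]([O:4][CH2:3][C:5](C(C)=O)=[CH2:1])=[S:2]`

A methylthio group sits on the thiocarbonyl carbon C9, and an acetyl group sits on the alkene carbon C5. The reaction as drawn is `CS[C:9]([O:4][CH2:3][C:5](C(C)=O)=[CH2:1])=[S:2]>>CS[C:9](=[O:4])[S:2][CH2:1][C:5](C(C)=O)=[CH2:3]`. As drawn, from left to right, this step is a concerted [3,3] rearrangement of an O-allylic thiono compound to the S-allylic thiolo compound. In the reactant, C9 carries the doubly bonded sulfur S2 and the singly bonded oxygen O4. O4 is joined to the methylene carbon C3, which is bonded to C5, and the double bond of C5 runs to the terminal methylene carbon C1. The atoms S2, C9, O4, C3, C5 and C1 make an open chain with S2 and C1 at its two ends. S2-C1 forms and O4-C3 breaks. C9-O4 rises to a double bond and S2-C9 drops to a single bond; C3-C5 rises to a double bond and C5-C1 drops to a single bond. At the saddle point of the calculation these six atoms form a ring, a chair. In the product, C9 bears a doubly bonded oxygen and two sulfur atoms, C1 bears S2, and C3 is the terminal methylene carbon. Both barriers are electronic energies in the gas phase, counted from the reactant at its lowest located minimum, on geometries from B3LYP-D3(BJ)/def2-SVP. -2.6 kcal/mol: by so much this step's barrier moves from B3LYP/def2-SVP, 26.9 kcal/mol, to B3LYP-D3(BJ)/def2-SVP, 24.3 kcal/mol. The class's own record, 201 steps computed alike: a median move of -2.2 kcal/mol, eight of ten from -3.5 kcal/mol to -1.0 kcal/mol: this step lies inside that span. What carries over to a next step computed alike is the barrier at B3LYP/def2-SVP plus the class's median, with an allowance of 1.3 kcal/mol, as an estimate of the barrier at B3LYP-D3(BJ)/def2-SVP: it held in eight of ten or more of these steps. Taken as it is, this step's barrier at B3LYP/def2-SVP misses the one at B3LYP-D3(BJ)/def2-SVP by 2.6 kcal/mol; once the median is added the distance is 0.4 kcal/mol (the sum: 24.7 kcal/mol): within the allowance. This step belongs to the 201 steps counted.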